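A: The groups around the reacting atoms come straight off the drawing: `O(c1ccc(OC)cc1)C(=O)N([CH2:9])[C@H](c1ccc(O)cc1)C.COC([CH:8]=[CH2:6])=O>>[CH:8]([CH2:6][CH2:9]N(C(Oc1ccc(cc1)OC)=O)[C@@H](C)c1ccc(O)cc1)C(=O)OC`. C9 is a methylene carbon on nitrogen. That nitrogen also carries a carbonyl group with a methoxyphenyl ester oxygen, and a carbon bearing a methyl group and a hydroxyphenyl ring.

B: And the other partner?

A: C6 is the bare methylene terminus of the double bond. C8 bears the ester group.

B: Which bonds change?

A: C9-C6 forms, and C6-C8 turns into a single bond. In the product, C8 is the radical carbon, next to the ester group.

B: Give it its class.

A: As drawn, the step is an attack of a carbon radical on an alkene that carries an acceptor group.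

B: How long is the new bond at the transition state, and how far has the double bond stretched there?

A: The optimised structure shows a C9-C6 separation of 2.30 Å in the transition structure and C6-C8 measuring 1.35 Å in the transition structure.

B: What are the values for C6-C8 on either side?

A: The two outer pictures give C6-C8 at 1.32 Å at the reactant end and C6-C8 measuring 1.48 Å at the path's end. The new bond comes to C9-C6 measuring 1.55 Å at the product end.

B: How large is the barrier?

A: For the energies, numbers mean gas-phase free energy (1 atm, 298 K, Grimme's treatment of low modes), measured from the partners' complex. A neural network potential named OrbMol v2 supplied both geometries and energies. The computation finds a 7.6 kcal/mol barrier. The barrier counts from one conformer and arrangement of the partners, and a lower one is not ruled out.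

B: And where does the step finish?

A: The two sides differ by a reaction energy of -16.9 kcal/mol, from one end of the path to the other. The potential was fitted to ωB97M-V in def2-TZVPD.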